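How high is the barrier of this step, and from which zero and at which level is that number counted?

In `C/[CH:6]=[CH:7]/[CH:5]=[CH:8]/c1ccccc1.FC[CH:1]=[O:9]>>C[C@@H:6]1[CH:7]=[CH:5][C@H:8](c2ccccc2)[O:9][C@@H:1]1CF`, a methyl group sits on C6 and a phenyl ring on C8, the two ends of the diene, while a fluoromethyl group sits on C1, the carbon of the aldehyde group. C6-C1 forms and C8-O9 forms, and a ring of six atoms closes. C7-C5 rises to a double bond, C6-C7 drops to a single bond, C5-C8 drops to a single bond and C1-O9 drops to a single bond. As drawn, from left to right, this step is a hetero-Diels-Alder reaction of a diene with a heterodienophile.

From the structures one would expect this step to cost energy for disrupting the strong carbon-oxygen pi bond and for twisting the diene out of conjugation with the phenyl ring. The forecaster reasoned that the fluoromethyl group would lower the empty orbital of the carbonyl and help the forward reaction. It reasoned that the methyl and phenyl groups should ease the climb as well. The forecaster argued that turning two pi bonds into two sigma bonds would release energy. It reasoned that the lost phenyl conjugation and the strong carbonyl pi bond would restrain that release.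

Energies need a convention: the level is ωB97M-V/def2-TZVP//B3LYP-D3(BJ)/def2-SVP in the gas phase, the energies are given in electronic energy and a barrier is counted from the separated molecules, unless something else is named. The calculation finds a barrier of 21.0 kcal/mol at ωB97M-V/def2-TZVP//B3LYP-D3(BJ)/def2-SVP in the gas phase, in electronic energy, above the separated molecules. The blind forecast of 25.0 kcal/mol for the barrier in electronic energy above the separated molecules at ωB97M-V/def2-TZVP//B3LYP-D3(BJ)/def2-SVP in the gas phase proved 4.0 kcal/mol too high.

The separated molecules are one zero, and the complex of the two partners is another. The same saddle point carries a barrier of 23.7 kcal/mol at ωB97M-V/def2-TZVP//B3LYP-D3(BJ)/def2-SVP in the gas phase, in electronic energy, above the complex of the two partners. This complex is the minimum at the reactant end of the path. Counted from the complex of the two partners the barrier in electronic energy at B3LYP-D3(BJ)/def2-SVP in the gas phase is 4.4 kcal/mol higher than counted from the separated molecules. One caution: in a basis of this size each partner borrows the other's basis functions once the two are close, which lowers the complex and the transition state by a few kcal/mol against the separated molecules (basis-set superposition).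

With the structures kept, the level of theory is the next thing to vary. Level after level on the same structures (the saddle point and the minima on both sides, from B3LYP-D3(BJ)/def2-SVP), the barrier in electronic energy above the separated molecules in the gas phase reads 15.9 kcal/mol at B3LYP-D3(BJ)/def2-SVP, 21.9 kcal/mol at M06-2X/def2-TZVP, 17.6 kcal/mol at PBE0-D3(BJ)/def2-TZVP and 21.0 kcal/mol at ωB97M-V/def2-TZVP. Each shift keeps the same saddle point. Set against B3LYP-D3(BJ)/def2-SVP, M06-2X/def2-TZVP//B3LYP-D3(BJ)/def2-SVP raises the barrier, counted from the separated molecules, by 6.0 kcal/mol; both barriers are in electronic energy in the gas phase. Set against B3LYP-D3(BJ)/def2-SVP, PBE0-D3(BJ)/def2-TZVP//B3LYP-D3(BJ)/def2-SVP raises the barrier, counted from the separated molecules, by 1.7 kcal/mol; both barriers are in electronic energy in the gas phase.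

The step leads to the product `C[C@@H]1C=C[C@H](c2ccccc2)O[C@@H]1CF`. It has a -20.5 kcal/mol reaction energy at ωB97M-V/def2-TZVP//B3LYP-D3(BJ)/def2-SVP in the gas phase, in electronic energy, between the minima at the two ends of the path. It also has a -16.7 kcal/mol reaction energy at B3LYP-D3(BJ)/def2-SVP in the gas phase, in electronic energy, between the minima at the two ends of the path. The two sides have a -26.2 kcal/mol reaction energy at ωB97M-V/def2-TZVP//B3LYP-D3(BJ)/def2-SVP in the gas phase, in electronic energy, between the separate, relaxed molecules of the two sides. The blind forecast of -18.0 kcal/mol for the reaction energy in electronic energy between the separate, relaxed molecules of the two sides at ωB97M-V/def2-TZVP//B3LYP-D3(BJ)/def2-SVP in the gas phase proved 8.2 kcal/mol too high.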